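What can be read off the drawing before any number is asked for? The reactant `C[CH:6]([O:7]N)[CH2:3][CH:8]=O` has four atoms that matter. C6 carries a methyl group and the oxygen O7, and O7 in turn bears an amino group. Next to C6 stands the methylene carbon C3, and C3 is joined to C8, the carbon of an aldehyde group. The products are `C[CH:6]=[CH2:3]` and `N[O:7][CH:8]=O`. To get there, C8-O7 forms, C3-C8 breaks and C6-O7 breaks, while C6-C3 rises to a double bond. No hydrogen changes its place. The reacting atoms C6, C3, C8 and O7 form a ring of four atoms at the transition state.

What would one expect from the structures alone? The forecaster reasoned that O7 should act as the attacking atom and C8 as the attacked one. It reasoned that the new bond would be made to a great extent before the old bonds give way, and that C3-C8 would break last as the alkene departs. The path was therefore expected to show two stages around one saddle point, addition and then fragmentation. The forecaster thought that the four-atom ring would have to be largely assembled before fragmentation could begin, so the transition state should be late. The forecaster argued that a four-centre shift lacking any relay atom should cost a great deal, and it thought that the match between O7 and C8 would temper the cost somewhat.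

Two conventions have to be fixed before the path can be followed. On the energies: unless something else is named, an energy here is an electronic energy at B3LYP-D3(BJ)/def2-SVP in the gas phase, and a barrier is counted from the minimum at the reactant end of the path. On the bonds: the bond orders are of Wiberg's kind, in the IAO basis and the charges are IAO charges.

Where do O7 and C8 stand in the opening part of the stretch, and what do the two old bonds look like there? In the calculation, 25% into the stretch of the path in which the bonds change, the electronic energy at B3LYP-D3(BJ)/def2-SVP in the gas phase stands at 20.9 kcal/mol above the minimum at the reactant end of the path; C8-O7 is 1.93 Å long (bond order 0.26), C3-C8 is 1.56 Å long (0.93), C6-O7 is 1.60 Å long (0.82).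

The next thing to know is the height of the top. The path passes over a 54.2 kcal/mol barrier in electronic energy above the minimum at the reactant end of the path at B3LYP-D3(BJ)/def2-SVP in the gas phase. A single-point energy on the same geometries yields a 57.9 kcal/mol barrier in electronic energy above the minimum at the reactant end of the path at ωB97M-V/def2-TZVP//B3LYP-D3(BJ)/def2-SVP in the gas phase. Concerning the height, the blind forecast of 48.0 kcal/mol for the barrier in electronic energy above the minimum at the reactant end of the path at B3LYP-D3(BJ)/def2-SVP in the gas phase lies 6.2 kcal/mol under the calculated value.

Where on the stretch does that top lie? By the computed path, the transition state comes at 65% of the stretch of the path in which the bonds change. The blind forecast that the transition state would be late does not hold: judged by how far the bond changes have come, the transition state is central.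

How do the three bonds stand relative to one another? Each has its own halfway mark. For the new bond, C8-O7 reaches half of its change at 56% of the stretch of the path in which the bonds change. For the carbon-carbon bond, C3-C8 reaches half of its change at 67% of that stretch. For the old carbon-oxygen bond, C6-O7 reaches half of its change at 54% of that stretch. As to the saddle point itself, at the transition state, C3-C8 is less advanced than C6-O7. On the sequence of the new bond and the carbon-carbon bond, the blind forecast that C8-O7 would change before C3-C8 along the path has the numbers leaning in its favour: they put C8-O7 ahead, though not by enough on every measure for a firm call. Regarding the number of stages, the forecast that the path would run in two stages does not hold: along the path the bonds change in one stage.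

What remains to look at is the product end, where propene and the formyl fragment are to be told apart by the ring's bonds. There, 96% into the stretch of the path in which the bonds change, the electronic energy at B3LYP-D3(BJ)/def2-SVP in the gas phase stands at 28.6 kcal/mol above the minimum at the reactant end of the path; C8-O7 is 1.38 Å long (bond order 1.02), C3-C8 is 2.26 Å long (0.10), C6-O7 is 2.32 Å long (0.02).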